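Seen from its structures alone, `CC[C:9]#[N+:2][CH2-:4].CC(=O)O[CH:8]=[CH2:7]>>CC[C:9]1=[N:2][CH2:4][CH2:7][C@H:8]1OC(C)=O` prompts a first thought: this should be a highly reactive dipole meeting an alkene. The step drawn here, read from left to right, is a 1,3-dipolar cycloaddition of a nitrile ylide to an alkene. Partner A is `[CH2-:4][N+:2]#[C:9]CC`, which bears N2, C4 and C9, and partner B is `[CH2:7]=[CH:8]OC(C)=O`, which bears C7 and C8.

What can be read off the drawing? C4 carries the formal negative charge and N2 the formal positive charge. C9 is triple-bonded to N2 and carries an ethyl group. C8 carries the acetoxy group through its oxygen, and C7 is a bare methylene end. C9-C8 and C4-C7 are the two new bonds. The product holds a five-membered ring. In it the acetoxy group stays on C8 and the ethyl group stays on C9.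

What has to be known before anyone can estimate a barrier? The forecaster reasoned that this dipole would be highly reactive. Bringing two molecules together should add the usual entropic penalty to the free energy. The forecaster inferred a figure for the barrier from these two considerations.

And what of the lengths at the saddle point? The oxygen on C8 should place the larger frontier coefficient on C7, and the forecaster reasoned that the nucleophilic C4 would attack there, mistaking C7 for the alkene's electrophilic end when that coefficient belongs to the HOMO and makes C7 the nucleophilic one. C4-C7 was expected to be the short bond of the two. C9-C8 was expected to stay long, since C9 would have to bend as it engaged the oxygen-bearing C8. Where on the path should the saddle point lie? The forecaster reasoned that a highly reactive dipole and a strongly exergonic step would place it early.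

Now each of these claims needs its test, starting with the height of the climb. Unless something else is named, barriers are counted from the separated molecules and given in free energy (low modes after Grimme, 1 atm), in the gas phase, at ωB97M-V/def2-TZVP//B3LYP-D3(BJ)/def2-SVP. For this step the calculation arrives at a barrier that comes to 18.9 kcal/mol above the separated molecules, in free energy (low modes after Grimme, 1 atm) at ωB97M-V/def2-TZVP//B3LYP-D3(BJ)/def2-SVP in the gas phase. The blind forecast of 14.0 kcal/mol for the barrier in free energy (low modes after Grimme, 1 atm) above the separated molecules at ωB97M-V/def2-TZVP//B3LYP-D3(BJ)/def2-SVP in the gas phase proved 4.9 kcal/mol too low. What separates the two ends of the path? The step ends with a -58.3 kcal/mol reaction energy between the separate, relaxed molecules of the two sides, in free energy (low modes after Grimme, 1 atm) at ωB97M-V/def2-TZVP//B3LYP-D3(BJ)/def2-SVP in the gas phase.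

What does each partner pay to take on its shape at the saddle point? The electronic distortion energy of partner A at B3LYP-D3(BJ)/def2-SVP in the gas phase, 10.9 kcal/mol, is larger than that of partner B, 4.6 kcal/mol. Set against this stands an electronic interaction energy of -13.8 kcal/mol between the two distorted partners at the transition state at B3LYP-D3(BJ)/def2-SVP in the gas phase. Which frontier pairing lies closer? The gap from the HOMO of partner B to the LUMO of partner A at B3LYP-D3(BJ)/def2-SVP, 6.9 eV, is larger than the gap from the HOMO of partner A to the LUMO of partner B at B3LYP-D3(BJ)/def2-SVP, 4.8 eV. Does charge cross between the partners? The charges are IAO charges and the bond orders are of Wiberg's kind, in the IAO basis, at B3LYP-D3(BJ)/def2-SVP. Partner A has given up 0.12 e of charge at the transition state, and partner B has taken up 0.12 e of charge at the transition state.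

Next comes the geometry, one new bond at a time. The optimised structure has C9-C8 at 2.40 Å at the transition state. The forecast of 2.60 Å for C9-C8 proved 0.20 Å too long. The other new bond needs the same check. Here the optimised structure has C4-C7 at 2.49 Å. The forecast of 2.20 Å for C4-C7 proved 0.29 Å too short. What scale do these distances need? The product supplies it, with C9-C8 at 1.53 Å at the product end of the path and C4-C7 at 1.55 Å.

How much bonding do the distances at the saddle point carry? The bond order of C9-C8 at the transition state, 0.24, and that of C4-C7, 0.25, are about the same. The two forming bonds have made 25% of their change in bond order on average at the transition state. The saddle point also shows a C8-C7 bond order of 1.66 and a C4-N2 bond order of 1.44. Does anything interrupt the way along the path? The path has a single stage. And where on that path does the saddle point stand? The blind forecast that the transition state would be early holds: the saddle point is early.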